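`C[C@H]1CC[C@H]2[C@@H]3CC(=O)[C@@H](C[C@H]4C(=O)[C:4](=[CH2:7])[C@@]56CC(C)(C)[C@@H](CC[C@@H]5C)[C@H]46)[C@@]13CC2(C)C.C[C:9](C)C`

On the board, C4 carries a ketone carbonyl group and a quaternary ring carbon, and its double bond goes to the methylene carbon C7, while C9 is the radical centre of the tert-butyl radical and bears three methyl groups: `C[C@H]1CC[C@H]2[C@@H]3CC(=O)[C@@H](C[C@H]4C(=O)[C:4](=[CH2:7])[C@@]56CC(C)(C)[C@@H](CC[C@@H]5C)[C@H]46)[C@@]13CC2(C)C.C[C:9](C)C>>C[C@H]1CC[C@H]2[C@@H]3CC(=O)[C@@H](C[C@H]4C(=O)[C:4]([CH2:7][C:9](C)(C)C)[C@@]56CC(C)(C)[C@@H](CC[C@@H]5C)[C@H]46)[C@@]13CC2(C)C`. The change drawn is an attack of a carbon radical at the unsubstituted end of an alkene that bears a carbonyl group. Which bonds change? C7-C9 forms, and C7-C4 drops to a single bond. In the product we see the unpaired electron on C4, next to the carbonyl group.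

The forecaster reasoned that the tert-butyl radical should pass charge to the alkene, since the ketone would lower the acceptor orbital. It reasoned that trading a pi bond for a sigma bond should favour an early transition state. It thought the three methyl groups on C9 would oppose the approach moderately. It expected the substrate to attract the radical, and it reasoned that part of this attraction would be given up at the transition state. It concluded that an early transition state should keep C7-C9 long.

Now we look at the saddle point. The optimised structure shows C7-C9 at 2.42 Å at the saddle. The forecast of 2.32 Å for C7-C9 turned out 0.10 Å too short. We set the other bond beside it: C7-C4 shows C7-C4 measuring 1.33 Å in the path's first minimum, then a C7-C4 distance of 1.35 Å at the saddle point, and then a C7-C4 distance of 1.48 Å in the path's last minimum. For the new bond, the product has C7-C9 of length 1.55 Å at the product end of the path.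

How high does the barrier lie? Values are gas-phase electronic energy, counted from the complex of both partners. Structures and energies are those of the neural network potential OrbMol v2. We arrive at a barrier of 3.5 kcal/mol. The blind forecast of 6.5 kcal/mol for the barrier came out 3.0 kcal/mol too high. And where does the step end? Our board closes with a reaction energy that comes to -28.1 kcal/mol from one end of the path to the other. Just one starting conformer and arrangement of the partners was followed. The potential approximates ωB97M-V/def2-TZVPD.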